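`C[C@@H:4]1[CH:2]=[C:1](c2ccoc2)[CH2:8][C:6](=O)[O:5]1`

A ring like this I read from the substituents inward. C4 carries a methyl group, one hydrogen and the ring oxygen O5, and it is the only stereocentre in the molecule as drawn. O5 leads on to C6, the carbonyl carbon of the ring's ester group. On the other side of C6 sits C8, a plain methylene. C8 is bonded to C1, and C1 carries the furan ring, attached through a furan carbon that is not next to the furan oxygen. C1 is doubly bonded to C2, a carbon with one hydrogen, and C2 closes the ring back to C4. The ring as drawn has six atoms, one of them oxygen.

The step as drawn is `C[C@@H:4]1[CH:2]=[C:1](c2ccoc2)[CH2:8][C:6](=O)[O:5]1>>C/[CH:4]=[CH:2]/[C:1](c1ccoc1)=[CH2:8].O=[C:6]=[O:5]`.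

As drawn, from left to right, this step is a retro-hetero-Diels-Alder loss of carbon dioxide from a 3,6-dihydro-2-pyranone to a diene.

Reading the two sides against each other, two bonds break, C8-C6 and C4-O5, and the atoms C6 and O5 leave with the carbonyl oxygen as carbon dioxide. C1-C2 drops to a single bond. C8-C1 rises to a double bond, and so does C2-C4, and O5-C6 rises to a double bond as well. What stays behind is a diene with the furan ring on C1, the methyl group on C4 and the methylene C8 at one end.

Three things are open to me. Where along the path does the transition state lie? How high is it? And do C8-C6 and C4-O5 go together, or one after the other?

For the numbers that come now, the level is B3LYP-D3(BJ)/def2-SVP in the gas phase and the energies are given in electronic energy, unless something else is named; a barrier is counted from the minimum at the reactant end of the path. For the bonds, by bond order is meant the Wiberg bond order in the IAO basis, by charge the IAO charge.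

The two bonds to keep an eye on are the link from C4 to the ring oxygen and the link from C8 to the carbonyl carbon. On the way up the path, look at those two distances and at the bond order beside each. At 26% of the stretch of the path in which the bonds change the electronic energy at B3LYP-D3(BJ)/def2-SVP in the gas phase is 26.5 kcal/mol above the minimum at the reactant end of the path, with C8-C6 at 1.56 Å (bond order 0.89), C4-O5 at 1.92 Å (0.58).

Next, stay on the same two bonds, and read C4-O5 against C8-C6: the length of each, and its bond order. At 52% of that stretch the energy is 32.6 kcal/mol, with C8-C6 at 1.69 Å (bond order 0.70), C4-O5 at 2.27 Å (0.23). At 52% of that stretch the path is not yet at its end: the energy there lies 30.4 kcal/mol above the minimum at the product end of the path. The step carries a 2.2 kcal/mol reaction energy in electronic energy between the minima at the two ends of the path at B3LYP-D3(BJ)/def2-SVP in the gas phase.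

Where does the transition state sit on the path? The transition state comes at 52% of the stretch of the path in which the bonds change, and judged by how far the bond changes have come, the transition state is central.

How high is the climb to it? The calculation finds a barrier in electronic energy above the minimum at the reactant end of the path at B3LYP-D3(BJ)/def2-SVP in the gas phase that comes to 32.6 kcal/mol. Beside it stands a barrier in electronic energy above the minimum at the reactant end of the path at ωB97M-V/def2-TZVP//B3LYP-D3(BJ)/def2-SVP in the gas phase that comes to 38.1 kcal/mol.

That leaves the two breaking bonds, one on the oxygen side of the ring and one on the carbon side. How many stages does the path have, and in what order do the two bonds change? The path has a single stage. As for the sequence, along the path C4-O5 changes before C8-C6. At the transition state, C4-O5 is further along than C8-C6. For each bond on its own, C4-O5 is half changed at 35% of the stretch of the path in which the bonds change, and C8-C6 is half changed at 67% of that stretch.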